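Start at the reactant end, where every bond still stands as drawn, and take nothing on trust: `COC(OC)[C:1]#[N+:8][S-:2].FC(F)(F)[C:3]#[CH:5]>>COC(OC)[c:1]1[n:8][s:2][c:3](C(F)(F)F)[cH:5]1`.

The step drawn here, read from left to right, is a 1,3-dipolar cycloaddition of a nitrile sulfide to an alkyne.

What does the left side actually hold? One partner has a chain of three atoms, C1, N8 and S2. C1 is triple-bonded to N8, N8 carries a formal positive charge, and S2 carries a formal negative charge. C1 also bears a carbon with two methoxy groups. The other partner is an alkyne, with C3 triple-bonded to C5. C3 bears the trifluoromethyl group, and C5 bears a hydrogen.

What does the right side demand? The drawn product holds a five-membered ring and no formal charges. Its atoms run C1, N8, S2, C3, C5 and back to C1. Two bonds form, C1-C5 and S2-C3. Which alkyne carbon meets which end of the chain? As drawn, C5 is joined to C1, and C3 is joined to S2. Does N8 gain a new neighbour? As drawn, it keeps C1 and S2 and gains none. C1-N8 and C5-C3, triple bonds on the left, are both part of the ring on the right.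

Now to the path, and to the terms on which it is told. What follows is electronic energy at B3LYP-D3(BJ)/def2-SVP in the gas phase wherever nothing else is named, with each barrier counted from the complex of the two partners. Likewise, bond orders are Wiberg bond orders in the IAO basis.

Where does the transition state lie? The transition state comes at 21% of the stretch of the path in which the bonds change. What are C1-C5 and S2-C3 at that point, and where does the energy stand? 21% into the stretch of the path in which the bonds change, the electronic energy at B3LYP-D3(BJ)/def2-SVP in the gas phase stands at 7.4 kcal/mol above the complex of the two partners; C1-C5 is 2.30 Å long (bond order 0.22), S2-C3 is 2.80 Å long (0.18).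

How high is that barrier, and what does a second method make of it? The calculation gives a barrier in electronic energy above the complex of the two partners at B3LYP-D3(BJ)/def2-SVP in the gas phase that comes to 7.4 kcal/mol. Beside it stands a barrier in electronic energy above the complex of the two partners at ωB97M-V/def2-TZVP//B3LYP-D3(BJ)/def2-SVP in the gas phase that comes to 9.2 kcal/mol.

How far have the bond changes come at the saddle point? Judged by how far the bond changes have come, the transition state is early. Do the two new bonds change together or one after the other? C1-C5 and S2-C3 are about equally far along at the transition state. Does the path hold one stage or several? Along the path the bonds change in one stage.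

Past the transition state, what has become of C1-C5 and S2-C3? 76% into the stretch of the path in which the bonds change, the electronic energy at B3LYP-D3(BJ)/def2-SVP in the gas phase stands at 44.1 kcal/mol below the complex of the two partners; C1-C5 is 1.52 Å long (bond order 1.09), S2-C3 is 2.21 Å long (0.89).

And the point at 76% of that stretch is not the path's end: its energy stands 37.7 kcal/mol above the minimum at the product end of the path. The step as drawn carries a reaction energy of -81.8 kcal/mol in electronic energy between the minima at the two ends of the path at B3LYP-D3(BJ)/def2-SVP in the gas phase. This step's reaction energy is better taken from ωB97M-V/def2-TZVP, which on the same geometries gives -90.3 kcal/mol.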